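`CC(=O)c1ccc([C:1](=[O:9])[CH:3]=[C:10]=[O:8])cc1.[CH2:4]=[O:7]>>CC(=O)c1ccc([C:1]2=[CH:3][C:10](=[O:8])[O:7][CH2:4][O:9]2)cc1`

`Br[C:1]([CH:3]=[C:10]=[O:8])=[O:9].[CH2:4]=[O:7]>>Br[C:1]1=[CH:3][C:10](=[O:8])[O:7][CH2:4][O:9]1`

Taken from left to right as drawn, the one reaction is a [4+2] cycloaddition of an alpha-oxoketene with a carbonyl compound to a 1,3-dioxin-4-one and so is the other.

The two structures differ at C1 alone: in the 4-acetylphenyl member it carries a 4-acetylphenyl group, in the bromo member a bromine atom. The left-hand side of each reaction holds two molecules. One is the alpha-oxoketene, in which C1 is double-bonded to O9 and singly bonded to C3, and C3, bearing one hydrogen, is double-bonded to C10, the ketene carbon with its oxygen O8. The other is formaldehyde, with a methylene end C4 double-bonded to O7. The right-hand side of each reaction holds one molecule, a six-membered ring running C1, C3, C10, O7, C4, O9. Two bonds form, O9-C4 and C10-O7, and no bond breaks outright. The double bond O9-C1 drops to a single bond, as do C3-C10 and C4-O7, and C1-C3 rises to a double bond. The varied group stands on C1 on both sides: on the left-hand side on the carbon of the O9-C1 double bond, on the right-hand side on a ring carbon of the new C1-C3 double bond. C1 is thus an atom whose bonds change, though neither new bond ends there; O9, its neighbour, is one end of O9-C4. In the 4-acetylphenyl member the benzene ring links to C1 directly, and its acetyl group stands further off, para to that link.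

Structures are not part of the comparison: reactants and products are the gas-phase ones in both media; the four reaction energies are electronic energies, computed at B3LYP-D3(BJ)/def2-SVP; right-hand side less left-hand side, taken between the separate, relaxed molecules of the two sides: that is either member's reaction energy; lower means more negative or less positive, and a lower member is named only where the two differ by more than 1.0 kcal/mol.

In the gas phase the reaction energy of the 4-acetylphenyl member is -36.7 kcal/mol and that of the bromo member -23.9 kcal/mol; the 4-acetylphenyl member's reaction energy is the lower of the two, by 12.8 kcal/mol.

In a conductor-like polarizable continuum model of acetonitrile the 4-acetylphenyl member shows a reaction energy of -36.0 kcal/mol, the bromo member one of -23.2 kcal/mol: a difference of 12.8 kcal/mol, and the 4-acetylphenyl member lies lower.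

Run the bromo member's reaction forwards and the 4-acetylphenyl member's backwards, on paper: the energy of that exchange is the bromo member's reaction energy less the 4-acetylphenyl member's.

Between the gas phase and the conductor-like model of acetonitrile the shifts in reaction energy are +0.7 kcal/mol for the 4-acetylphenyl member, +0.7 kcal/mol for the bromo member: the difference stays at +12.8 kcal/mol, the same to the tenth.

In this class, where 824 pairs of 468 reactions are counted, the median sizes are 1.7 kcal/mol for the shift of a reaction energy and 0.5 kcal/mol for the change of a difference; in eight pairs out of ten the change stays at 1.1 kcal/mol or less; a lower member is named in the gas phase in 551 pairs; in the conductor-like model of acetonitrile that member stays lower in 502, gives way in 1, and the call is too close in 48; this pair was itself counted.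

Looking ahead to the next pair of this class, the difference in the gas phase serves as the estimate in the conductor-like model of acetonitrile, to within 1.1 kcal/mol eight times out of ten; in 502 of the 551 ranked pairs the lower member stays the same; one reaction energy alone shifts by 1.7 kcal/mol in the median, at least double the 0.5 kcal/mol of a difference; the accuracy of the continuum model is not what these counts test.

The rule holds exactly here: the difference is the same to the tenth at both settings; the ranking is the same both times: the 4-acetylphenyl member lies lower in the gas phase and in the conductor-like model of acetonitrile.

How often such an estimate holds was counted on some computed cases of the class; for further cases it may hold less often.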